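`CO[C:5]1=[CH:3][CH:7]=[CH:6]C1.C[CH:2]=[O:1]>>CO[C@:5]12C[C@H:6]([CH:7]=[CH:3]1)[O:1][C@@H:2]2C`

`C[C:5]1=[CH:3][CH:7]=[CH:6]C1.C[CH:2]=[O:1]>>C[C@@:5]12C[C@@H:6]([CH:7]=[CH:3]1)[O:1][C@H:2]2C`

The two reactions drawn here belong to one class: read from left to right, each is a hetero-Diels-Alder reaction of a diene with a heterodienophile.

In both reactions the dienophile is acetaldehyde, whose carbonyl carbon C2 carries a methyl group and whose carbonyl oxygen is O1. In the methoxy member and the methyl member alike, the diene is a substituted cyclopentadiene: C5 is double-bonded to C3, C3 is singly bonded to C7, C7 is double-bonded to C6, and a ring methylene links C6 back to C5. C5 and C6 are the ends of the diene; C3 and C7 are its inner carbons. Two bonds form, C5-C2 and C6-O1, and no bond breaks. C2-O1 drops to a single bond, C5-C3 drops to a single bond, C7-C6 drops to a single bond, and C3-C7 rises to a double bond. The one group that is changed stands on C5, an atom that gains a bond: a methoxy group, attached through its oxygen, in the methoxy member, and a methyl group in the methyl member. Each product is a bridged bicyclic ether. Its six-membered ring runs through C5, C2, O1, C6, C7 and C3, and the methylene bridges C5 and C6. The double bond of the product lies between C3 and C7, and C5, now a bridgehead, carries the changed group.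

Every barrier below is an electronic energy at B3LYP-D3(BJ)/def2-SVP; the zero of both barriers is the separated molecules; no structure is optimised anew in the solvent model: the geometries are the gas-phase ones; at 1.0 kcal/mol or less a gap counts as too close to call. The methoxy member's barrier stands at 20.9 kcal/mol and the methyl member's at 17.9 kcal/mol in the gas phase: the two lie 3.0 kcal/mol apart, and the methyl member has the lower barrier. In a conductor-like polarizable continuum model of acetonitrile the calculation gives 21.9 kcal/mol for the methoxy member and 19.0 kcal/mol for the methyl member: the two lie 2.9 kcal/mol apart, and the methyl member has the lower barrier. With the change of medium the methoxy member's barrier moves by +1.0 kcal/mol and the methyl member's by +1.1 kcal/mol; taken as the methyl member's barrier less the methoxy member's, the gap is -3.0 kcal/mol in the gas phase and -2.9 kcal/mol in the conductor-like model of acetonitrile, a move of 0.1 kcal/mol. Across 501 counted pairs of 513 reactions in this class, the median size of a barrier's move is 0.9 kcal/mol, that of a gap's move 0.6 kcal/mol; 1.3 kcal/mol or less is the move of eight gaps in ten; 350 of the pairs have a gap that is called in the gas phase: in the conductor-like model of acetonitrile the order is kept in 322 of these, turned round in none and too close to call in 28; this pair is among those counted. For a further pair of this class, the estimate of the gap in the conductor-like model of acetonitrile is the gap in the gas phase, to within 1.3 kcal/mol in eight cases of ten; against a gap's 0.6 kcal/mol, a barrier's own median move is 0.9 kcal/mol: more, but not twice as much; these numbers are on the change of medium alone, not on how true the continuum model is. The gap of this pair moves by 0.1 kcal/mol, which lies within the 1.3 kcal/mol that covers eight cases of ten; the pair's order holds: the methyl member has the lower barrier in the gas phase and in the conductor-like model of acetonitrile.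

How often such an estimate holds was counted on some computed cases of the class; for further cases it may hold less often.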